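Look at the two structures before anything else. The methyl member is `C[c:7]1o[c:2](N)[cH:3][c:4]1C` and the amino member is `C[c:7]1o[c:2](N)[cH:3][c:4]1N`. You see a five-membered ring holding one oxygen, with C2 and C7 on either side of that oxygen. C2 bears an amino group in both molecules, C7 bears a methyl group in both, and C3 bears only hydrogen. What differs? Only the group on C4, which is a methyl group in one and an amino group in the other.

Where does C4 sit relative to the reacting atoms? The new bond C2-C7 forms across the oxygen, closing a ring of three atoms, as in `C[c:7]1o[c:2](N)[cH:3][c:4]1C>>C[C@@:7]12O[C@:2]1(N)[CH:3]=[C:4]2C`. C4 is directly bonded to C7, next to an atom that takes on a bond.

What would one expect from the structures alone? The forecaster reasoned that a methyl group on C4 would act almost as a spectator. The forecaster thought that an amino group on C4 would delocalize into the ring and stabilize the reactant. It reasoned that this extra stabilization would be partly given up once C7 becomes pyramidal. The forecaster argued that pressing C2 and C7 against each other should add a repulsive cost in the amino member. It expected the amino member to have the higher climb, and it expected the margin to be moderate.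

Now you need energies, and a convention for them: what follows is electronic energy at ωB97M-V/def2-TZVP on geometries from B3LYP-D3(BJ)/def2-SVP in the gas phase wherever nothing else is named, with each barrier counted from the minimum at the reactant end of the path. On the order of the two barriers, the blind forecast that the methyl member would have the lower barrier does not hold: the barrier in electronic energy above the minimum at the reactant end of the path at ωB97M-V/def2-TZVP//B3LYP-D3(BJ)/def2-SVP in the gas phase for the amino member, 75.6 kcal/mol, is lower than that for the methyl member, 86.2 kcal/mol. For the step from one member to the other, the calculation gives that the barrier in electronic energy above the minimum at the reactant end of the path at ωB97M-V/def2-TZVP//B3LYP-D3(BJ)/def2-SVP in the gas phase of the amino member lies 10.6 kcal/mol below that of the methyl member. On the size of the gap, the blind forecast of 2.0 kcal/mol for the gap by which the methyl member would lie below the other, both barriers taken in electronic energy above the minimum at the reactant end of the path at ωB97M-V/def2-TZVP//B3LYP-D3(BJ)/def2-SVP in the gas phase, came out 12.6 kcal/mol too large.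

Next, look at each transition state. How far has the new bond come? A word on the yardstick: the bond orders are of Wiberg's kind, in the IAO basis, at B3LYP-D3(BJ)/def2-SVP. For the bond that closes the ring of three atoms, the calculation gives that the share of its change in bond order that C2-C7 has made at the transition state of the methyl member, 38%, and that at the transition state of the amino member, 40%, are about the same. As for the place of the saddle point on the path, the transition state is early in both members.

Where does the step end? According to the calculation, the reaction energy in electronic energy between the minima at the two ends of the path at ωB97M-V/def2-TZVP//B3LYP-D3(BJ)/def2-SVP in the gas phase for the methyl member, 62.5 kcal/mol, is higher than that for the amino member, 56.0 kcal/mol.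

One more look, at the geometry's own level. There the calculation gives a barrier for the methyl member of 88.1 kcal/mol in electronic energy above the minimum at the reactant end of the path at B3LYP-D3(BJ)/def2-SVP in the gas phase. Beside it stands a barrier for the amino member of 77.0 kcal/mol in electronic energy above the minimum at the reactant end of the path at B3LYP-D3(BJ)/def2-SVP in the gas phase.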